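Question: when `C[N-:3][N+:6]#[C:1]c1ccc(F)cc1` adds across the triple bond of `Br[C:2]#[CH:5]`, which of the two orientations has which barrier, and what distinguishes the two transition states?

Begin with the groups on the reacting atoms. In the three-atom unit C1, N6, N3 the carbon end C1 carries the fluorophenyl ring, the nitrogen end N3 carries a methyl group and the formal negative charge, and the middle atom N6 carries the formal positive charge. In the alkyne, C2 carries bromine and C5 carries a hydrogen atom. The two ends of each molecule differ, so two orientations exist.

On the substituted carbon at carbon path, C1-C2 forms and N3-C5 forms, giving `C[n:3]1[cH:5][c:2](Br)[c:1](-c2ccc(F)cc2)[n:6]1`, where bromine stands next to the aryl-bearing ring carbon. On the substituted carbon at nitrogen path, C1-C5 forms and N3-C2 forms, giving `Cn1nc(-c2ccc(F)cc2)cc1Br`, where bromine stands next to the methylated nitrogen. Each product holds a ring of five atoms, built from the three atoms of one molecule and the two alkyne carbons of the other.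

From the structures alone, the forecaster reasoned that C1 would be the reactive end of the three-atom unit and would make its bond tightly. It thought that the bond to N3 would be the looser of the two. The forecaster argued that bromine would shift the frontier orbital weight of the alkyne toward C5, so that C1 should seek C5. It reasoned that joining C1 to the bromine-bearing carbon would cost in orbital matching and in repulsion between bromine and the aryl-bearing carbon. The contact of bromine with the methyl group on N3 was expected to reduce this preference but should leave it standing. The forecaster expected that the substituted carbon at nitrogen path would have the lower barrier by a small margin.

For the energies, the level is ωB97M-V/def2-TZVP//B3LYP-D3(BJ)/def2-SVP in the gas phase and the energies are given in electronic energy, unless something else is named; a barrier is counted from the separated molecules. On the ordering of the two barriers, the blind forecast that the substituted carbon at nitrogen path would have the lower barrier holds: the barrier in electronic energy above the separated molecules at ωB97M-V/def2-TZVP//B3LYP-D3(BJ)/def2-SVP in the gas phase on the substituted carbon at nitrogen path, 6.7 kcal/mol, is lower than that on the substituted carbon at carbon path, 7.8 kcal/mol. Regarding the size of the separation, the blind forecast of 1.5 kcal/mol for the gap by which the substituted carbon at nitrogen path would lie below the other, both barriers taken in electronic energy above the separated molecules at ωB97M-V/def2-TZVP//B3LYP-D3(BJ)/def2-SVP in the gas phase, came out 0.4 kcal/mol too large, which counts as a hit.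

Stated directly, the barrier in electronic energy above the separated molecules at ωB97M-V/def2-TZVP//B3LYP-D3(BJ)/def2-SVP in the gas phase of the substituted carbon at carbon path lies 1.1 kcal/mol above that of the substituted carbon at nitrogen path. Accordingly, the substituted carbon at nitrogen path is favoured over the substituted carbon at carbon path, of the paths computed. At the level of the geometries themselves, one orientation has a barrier of 4.3 kcal/mol in electronic energy above the separated molecules at B3LYP-D3(BJ)/def2-SVP in the gas phase on the substituted carbon at carbon path. The other has a barrier of 3.3 kcal/mol in electronic energy above the separated molecules at B3LYP-D3(BJ)/def2-SVP in the gas phase on the substituted carbon at nitrogen path. For the products, the reaction energy in electronic energy between the separate, relaxed molecules of the two sides at ωB97M-V/def2-TZVP//B3LYP-D3(BJ)/def2-SVP in the gas phase on the substituted carbon at nitrogen path, -119.2 kcal/mol, is lower than that on the substituted carbon at carbon path, -118.1 kcal/mol.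

Next, how far has each new bond come at the saddle point? For what follows, the bond orders are of Wiberg's kind, in the IAO basis and the charges are IAO charges, at B3LYP-D3(BJ)/def2-SVP. In the calculation C1-C2 has made 15% of its change in bond order at the transition state of the substituted carbon at carbon path, and N3-C5 has made 15% of its change in bond order; that is, C1-C2 and N3-C5 are about equally far along at the transition state of the substituted carbon at carbon path. With the alkyne turned round, C1-C5 has made 14% of its change in bond order at the transition state of the substituted carbon at nitrogen path, and N3-C2 has made 13% of its change in bond order; here too, C1-C5 and N3-C2 are about equally far along at the transition state of the substituted carbon at nitrogen path. On the position along the path, the transition state is early in both paths.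

The charges on the reacting atoms remain to be compared. The alkyne carbons carry -0.21 e on C2 at the transition state of the substituted carbon at carbon path and -0.21 e on C5. In the other orientation they carry -0.18 e on C2 at the transition state of the substituted carbon at nitrogen path and -0.24 e on C5. At the nitrogen end, the charge on N3 at the transition state of the substituted carbon at nitrogen path, -0.20 e, and that at the transition state of the substituted carbon at carbon path, -0.21 e, are about the same. At the carbon end, the charge on C1 at the transition state of the substituted carbon at nitrogen path, 0.00 e, is more negative than that at the transition state of the substituted carbon at carbon path, 0.04 e. Does the charge on C1 go along with the barrier in this pair?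

In this pair the lower barrier in electronic energy above the separated molecules at ωB97M-V/def2-TZVP//B3LYP-D3(BJ)/def2-SVP in the gas phase goes with the more negative charge on C1 at the transition state.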